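I begin with the bonds, and I write the step down to have them in front of me: `Clc1ccc([C:1](COc2cccnc2)=[O:2])cn1.[RuH2:5]<-1<-2(<-[C-]#[O+])<-[P](CC[NH:4]1CC[P]2(C(C)C)C(C)C)(C(C)C)C(C)C>>Clc1ccc([C@H:1](COc2cccnc2)[O-:2])cn1.[RuH+:5]<-1<-2(<-[C-]#[O+])<-[P](C(C)C)(CC[NH:4]1CC[P]2(C(C)C)C(C)C)C(C)C`. By the drawing, C1-H5 forms, and Ru5-H5 breaks. The change drawn is a hydride transfer from ruthenium to a carbonyl carbon, which gives an ion pair. I look at the substrate now. It is a ketone: C1 carries O2, a chloropyridyl ring and a methylene group that ends in a pyridyloxy group. Both geometries and energies come from a neural network potential, OrbMol v2. I turn to the metal. In the drawing an arrow marks a bond for which the ligand gives both electrons. In the starting complex Ru5 bears carbon monoxide and an amine pincer with two diisopropylphosphino arms. Ru5 also carries H5 and a further hydride. N4 sits in the middle of the pincer, between the phosphino arms, and it keeps H4 in both halves of the drawing. The chloropyridyl ring and the pyridyloxy group stay untouched. At the end of the drawing O2 has a negative charge and Ru5 a positive one, and H4 has no new partner.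

I ask myself what the drawing leaves open. Do the partners sit apart or together at the start? How far has H5 travelled at the transition state? Does O2 find H4 on the way up? Does H4 stay on N4, or does it go over to O2? Does H5 let go of Ru5 completely once it sits on C1? What does the step cost, and where does it end in energy?

I take the points in order. At the start the two molecules form one complex. No bond lengths are given for the start and the end, as too few were checked. I stay a while at the middle point, and I take the moving hydrogen H5 first. C1-H5 comes to 1.74 Å at the saddle, and at the saddle point Ru5-H5 reads 1.78 Å. The angle Ru5-H5-C1 is 147° at the saddle. Then I go to the other hydrogen, H4, on the amine. O2···H4 comes to 1.83 Å in the transition state, and at the transition state N4-H4 stands at 1.03 Å. The angle N4-H4-O2 is 160° at the saddle. I check the carbonyl and the metal as well. At the saddle point O2-C1 reads 1.24 Å, and Ru5-N4 is 2.19 Å in the transition state. I walk on. The step ends at an ion pair, in which O2 is held by H4 on N4. Though it is not drawn, at the end H5 is still held by Ru5 as well.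

Last come the energies. OrbMol v2 aims to copy ωB97M-V/def2-TZVPD, and a small network trained at that level on similar steps corrected its electronic energies. Electronic energies contain no zero-point energy, while a hydrogen moves in this step. Barriers count from the first minimum, as gas-phase electronic energy. I read off a 3.2 kcal/mol barrier. The start is one located arrangement of the partners, in one conformer, which need not be the lowest. I note the outcome. The step ends 5.0 kcal/mol below its start. That leaves an activation barrier of 8.2 kcal/mol for the way back.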